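How does `F/[CH:6]=[CH:8]\[CH2:2][O:7][CH:9]=[CH2:5]>>F[C@@H:6]([CH2:5][CH:9]=[O:7])[CH:8]=[CH2:2]` get from its left side to its right side, and how high is its barrier?

Start with what has to be made and broken. C5-C6 has to form and O7-C2 has to break: one new carbon-carbon bond, one carbon-oxygen bond lost. Now find those atoms in the reactant `[CH2:5]=[CH:9][O:7][CH2:2]/[CH:8]=[CH:6]\F`, walking along the chain from one end. C5 is the methylene end of the vinyl group and is doubly bonded to C9. C9 is joined to O7, O7 to the methylene carbon C2, and C2 to C8. C8 is doubly bonded to C6, which carries the fluorine. As drawn, the fluorine and C2 stand on the same side of that C8-C6 double bond. This is a chain of six atoms with a double bond at each end. C5 and C6 are its two ends, and O7-C2 is the bond in its middle.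

Count the valences and the other four changes come out. C9-O7 rises to a double bond, and that is the aldehyde group of the product. C5-C9 drops to a single bond, and C5 becomes the methylene carbon between the aldehyde carbon and C6. At the other end, C2-C8 rises to a double bond, with C2 as the methylene end of a new vinyl group, and C8-C6 drops to a single bond. Now check the product `[CH2:2]=[CH:8][C@@H:6](F)[CH2:5][CH:9]=[O:7]`. C6 holds hydrogen, fluorine, C5 and C8, four different substituents, so it is a stereocentre, and the fluorine has stayed on the same carbon.

This is a Claisen rearrangement, and the calculation takes it over one saddle point. There the reacting atoms form a ring of six atoms, in a boat shape.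

No structure was relaxed in a solvent: each number there rests on single points at the gas-phase geometries and is set against the gas phase; energies are electronic, at B3LYP-D3(BJ)/def2-SVP, the barrier counted from the minimum at the reactant end of the path; 0.5 kcal/mol or less counts as about the same. For this rearrangement the calculation finds a barrier of 33.1 kcal/mol in the gas phase. In the conductor-like model acetonitrile lowers the barrier by 1.2 kcal/mol and toluene lowers it by 0.6 kcal/mol. In SMD acetonitrile lowers the barrier by 1.2 kcal/mol and toluene lowers it by 0.9 kcal/mol. For each solvent the two continuum models, the conductor-like one and SMD, give barriers within 0.5 kcal/mol of each other. The charges are IAO charges. The labelled atoms are the five carbons C2, C5, C6, C8 and C9 and the oxygen O7, the whole chain as drawn, and at them C5-C6 forms, O7-C2 breaks, C9-O7 and C2-C8 rise to double bonds, and C5-C9 and C8-C6 drop to single bonds. At the transition state the labelled atoms bear 0.29 e more charge, signs aside, than at the reactant end of the path. Of every 100 steps computed alike whose labelled atoms bear over 0.10 e more charge, signs aside, at the transition state, acetonitrile in the conductor-like model lowers the barrier in 64, leaves it about the same in 20 and raises it in 16: this step is one of the 64 with the lower barrier; in SMD acetonitrile lowers this step's barrier.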